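What happens to the bonds, how far have they come at the transition state, and how high is the barrier in the step `C[N+:8]([BH3-:4])=[C:2](C1OCCO1)C1OCCO1>>C[N:8]([BH2:4])[CH:2](C1OCCO1)C1OCCO1`?

C2 carries two identical ring substituents and, in the reactant as drawn, no hydrogen. Each ring has five members, two of them oxygen, and is attached through the carbon that lies between those two oxygens. N8 bears a methyl group and B4, and it is joined to C2 by a double bond. N8 has a formal positive charge. B4 bears three hydrogens, one of them H4, and has a formal negative charge. H4 therefore starts on B4 and ends on C2, two atoms that are linked through N8. In the product, C2 holds both rings, N8 and the former H4, while B4 keeps two hydrogens and both formal charges are gone. Reading the two drawings, H4-C2 forms and B4-H4 breaks, while C2-N8 drops to a single bond. B4-N8 is drawn single on both sides.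

The step drawn here, read from left to right, is a hydride shift from boron to carbon in the Lewis adduct of a borane and an imine. The step starts from the Lewis adduct of the borane and the imine, and the B-N bond stays; the saddle point and the path are computed here for that adduct alone, in the gas phase.

Two matters stay open from the drawings: what the geometry is when H4 is in transit, and how the bonds around N8 respond. How long are the two bonds to H4 at the saddle point? The optimised structure has lengths of 1.98 Å for H4-C2 and 1.26 Å for B4-H4 at the transition state. For comparison, the path begins with B4-H4 at 1.21 Å at the reactant end of the path and finishes with H4-C2 at 1.10 Å at the product end of the path.

How far has each bond come? Charges are IAO charges and bond orders are Wiberg bond orders in the IAO basis, at B3LYP-D3(BJ)/def2-SVP. The saddle point has an H4-C2 bond order of 0.09 at the transition state and a B4-H4 bond order of 0.80. In terms of progress, H4-C2 stands at 9% of its change in bond order, and B4-H4 stands at 17% of its change in bond order. On average the two forming and breaking bonds stand at 13% of their change in bond order, with a synchronicity of 0.70 at the transition state.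

What of the two bonds to N8? Here the saddle point has a C2-N8 bond order of 1.46 at the transition state and a B4-N8 bond order of 0.68.

How is charge shared among the three atoms on the way to the saddle point? B4 has -0.36 e on B4 at the reactant end of the path and -0.28 e on B4 at the transition state. H4 has -0.04 e on H4 at the reactant end of the path and 0.00 e on H4 at the transition state. C2 has 0.14 e on C2 at the reactant end of the path and 0.22 e on C2 at the transition state.

Where does this point lie between reactant and product? The saddle point is early, and the path has a single stage.

How high is the climb, and where does the step end? Here the level is ωB97M-V/def2-TZVP//B3LYP-D3(BJ)/def2-SVP in the gas phase, energies are told in free energy (harmonic, 1 M) and a barrier is measured from the reactant at its lowest located minimum, save where something else is named. The calculation gives a 23.2 kcal/mol barrier at ωB97M-V/def2-TZVP//B3LYP-D3(BJ)/def2-SVP in the gas phase, in free energy (harmonic, 1 M), above the reactant at its lowest located minimum. For the end of the step it yields a -31.8 kcal/mol reaction energy at ωB97M-V/def2-TZVP//B3LYP-D3(BJ)/def2-SVP in the gas phase, in free energy (harmonic, 1 M), between the reactant and the product, each at its lowest located minimum.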